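Here is the structure for today's notes. `[n:9]1oc([c:8]([c:3]1-[c:1]1[c:5](ccc[c:2]1[Cl:6])[Cl:7])[CH2:4]Oc1ccc([C@@]2(C[C@@H]2c2ccc(C(=O)O)cc2)C#N)c(c1)Cl)CC` Start at the carboxylic acid: it sits on a benzene ring, which is attached to a cyclopropane. The next cyclopropane carbon carries a nitrile and a chlorinated benzene ring, and from that ring an ether oxygen leads to the methylene holding H4. That methylene is bonded to C8 of a five-membered isoxazole ring with an ethyl group on its far side. C3 of the isoxazole is bonded to C1 of a dichlorophenyl ring, and C1-C3 is the moving part. Behind both energies and geometries stands a neural network potential named OrbMol v2. Next to the axis, C8 bears a methylene carbon, N9 is bare, C2 bears a chlorine and C5 bears a chlorine. The motion is a turn around the bond that joins two aromatic rings, through the plane. Going through the plane brings C2 past N9 and C5 past C8.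

The forecaster saw chlorine on both ortho positions of the moving ring and a five-membered partner whose splayed exterior angles left a bit more room than a six-membered ring. At the start, the chlorines were thought to hold the rings near right angles, with the uneven push of the methylene on C8 tilting them a little away. In the flat form, the chlorine on C2 against N9 looked like a mild cost, while the chlorine on C5 against the methylene on C8 looked like the severe contact. The forecaster let the methylene turn its hydrogens, H4 among them, around the chlorine and let the bonds at C1, C3 and C8 splay, yet still judged the chlorine and carbon badly compressed. The case was read as a biaryl crowded at all but one ortho position, softened by the ring geometry and by one partner being only nitrogen. Lost conjugation seemed to add little, as the twisted minimum had none to lose.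

Now for what came out. The potential approximates ωB97M-V in def2-TZVPD. The angle between the two ring planes moves from about 65° through 13° at the saddle point to about 65°. The guess of 77° for the twist at the start was about 12° too wide. The torsion C2-C1-C3-C8 measures -169° at the saddle point. At the start C1-C3 is 1.48 Å, at the saddle point 1.51 Å, at the end 1.48 Å. At the saddle point the angle C1-C3-N9 comes to 112°; it is 121° at the start and 121° at the end. Where C2 passes N9, the nearest approach is Cl6···N9 at 2.72 Å. Where C5 passes C8, the nearest approach is Cl7···H4 at 2.29 Å. The measure is gas-phase electronic energy, from the first minimum. The path runs through a saddle point 25.9 kcal/mol above the start. The path was traced from one initial conformer. The guess for the barrier, 16.0 kcal/mol, lay 9.9 kcal/mol too low. The end lies at 0.0 kcal/mol against the start, which counts as level. Only this passage was computed, not the one that brings C2 past C8.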